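Note to self, straight off the drawing of `[H]/[N:3]=[NH+:8]/[CH-:9]C.N[CH2:1]O>>C[CH:9]([NH:8][NH2:3])[CH:1](N)O`: C9 carries a methyl group, one hydrogen and the formal minus charge, and it is bonded to N8, which carries one hydrogen and the formal plus charge; C1 carries an amino group, a hydroxyl group and two hydrogens, one of them H1. Sorted by what happens to the bonds, this step stands with steps that start from two molecules, from a public data set, recomputed at one level, in which likewise a carbon-carbon bond forms, a hydrogen-nitrogen bond forms, a carbon-hydrogen bond breaks and a nitrogen-nitrogen double bond becomes a single bond. Of a structure only the changing bonds, and which of them have an atom in common, decide on membership; 9 non-hydrogen atoms is the largest member's size. Now the step itself. One molecule is an open chain of four non-hydrogen atoms: N3 with its own hydrogen, double-bonded to N8, then C9, then the methyl carbon. It is neutral overall, with its two formal charges on neighbouring atoms. The other molecule is aminomethanol, a single carbon, C1, with nitrogen and oxygen on it. C1-C9 forms, and this bond links the two molecules. C1-H1 breaks and N3-H1 forms in the same step. N8-N3 drops to a single bond. At the saddle point the reacting atoms C1, H1, N3, N8 and C9 form a ring of five atoms. The product has no formal charges. In it, C9 bears the methyl group, one hydrogen, N8 and C1; C1 bears the amino group, the hydroxyl group, one hydrogen and C9; N8 bears one hydrogen; N3 bears two hydrogens, the former H1 among them. Both barriers count from the separated molecules, at B3LYP-D3(BJ)/def2-SVP, with geometries and harmonic frequencies of that level, as ideal gases at 298.15 K and 1 atm each; in this class two molecules meet at the saddle point. A Gibbs free energy of activation adds to the electronic barrier the changes in zero-point energy, thermal enthalpy and, times minus the temperature, entropy. In electronic energy the barrier is 33.4 kcal/mol, in free energy 43.6 kcal/mol: this step's correction comes to +10.2 kcal/mol. Two molecules become one unit at the saddle point, so free motion turns into vibration: the entropy term alone comes to +11.8 kcal/mol. 36 of this class's steps give a median correction of +9.2 kcal/mol; their middle four fifths span +8.4 kcal/mol to +10.7 kcal/mol; the step told here lies inside that range. For a further step of the class: its electronic barrier plus 9.2 kcal/mol, margin 1.5 kcal/mol: enough in at least four of five counted steps. 33.4 kcal/mol plus 9.2 kcal/mol makes 42.6 kcal/mol; computed: 43.6 kcal/mol; the gap, 1.0 kcal/mol, lies inside the margin.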